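`CC(=O)[CH:6]=[N+:2]=[N-:1].COC[C:8]#[N:4]`

An acetyl group sits on C6, the carbon end of the diazo unit in `CC(=O)[CH:6]=[N+:2]=[N-:1]`, and the same carbon carries one hydrogen. A methoxymethyl group sits on C8, the carbon of the cyano group in `COC[C:8]#[N:4]`, through its methylene carbon. The product side is the single molecule `COC[C:8]1=[N:4][N:1]=[N:2][C@@H:6]1C(C)=O`. The step drawn here, read from left to right, is a 1,3-dipolar cycloaddition of a diazo compound to a cyano group. In the diazo unit as drawn, C6 and N2 share a double bond, and formal charges stand on the two nitrogens: plus on N2, minus on the terminal N1. In the cyano group, C8 and N4 share a triple bond. Two bonds form. C6-C8 is a new bond between the two carbons, drawn as a single bond, and N1-N4 is a new bond between the terminal diazo nitrogen and the cyano nitrogen, also drawn as a single bond. C6-N2 drops to a single bond, and C8-N4 drops to a double bond. No bond between two atoms is lost outright in the drawing. The product is a five-membered ring of C6, C8, N4, N1 and N2, and its drawing carries no formal charges. C6 is the one saturated ring atom, and it is a stereocentre, drawn in one configuration. In this class two molecules become one; the two reaction energies told here are taken between the separate, relaxed molecules of the two sides, as the product side's energy less the reactant side's; the geometries, the harmonic frequencies and the energies all come from one level, B3LYP-D3(BJ)/def2-SVP in the gas phase; 298.15 K, every species an ideal gas at 1 atm. This step's reaction energy is -6.2 kcal/mol in electronic energy and 9.9 kcal/mol in free energy: a correction of +16.1 kcal/mol. Two molecules end as one, so free motion has turned into vibration: the entropy term alone comes to +14.0 kcal/mol; zero-point energy and thermal enthalpy make up the other +2.1 kcal/mol of the correction. For the 22,021 computed steps of whatever class in which two molecules become one, the largest with 28 non-hydrogen atoms, the middle one of the corrections is +18.1 kcal/mol; four in five stay between +16.1 kcal/mol and +19.7 kcal/mol; without a class to go by, the estimate is the electronic reaction energy plus 18.1 kcal/mol, give or take 2.0 kcal/mol. The margin is too narrow for some kinds of joining, though, whose correction is only about 15 kcal/mol. Within the class, over 63 counted steps, the correction has its median at +17.2 kcal/mol; +15.9 kcal/mol to +17.8 kcal/mol holds four of five; the step told here stands inside that range. On a further step of the class the estimate of the reaction energy in free energy is its electronic reaction energy plus 17.2 kcal/mol, give or take 1.3 kcal/mol, that range's farthest reach from its median; what the margin covers is the correction's spread, not the error of a reaction energy. The coarser rule, worked on this step, gives 11.9 kcal/mol where the calculation has 9.9 kcal/mol: 2.0 kcal/mol apart, inside the coarser rule's margin of 2.0 kcal/mol. With the class known, -6.2 kcal/mol plus 17.2 kcal/mol comes to 11.0 kcal/mol, which leaves 1.1 kcal/mol to the computed 9.9 kcal/mol, inside the class's margin of 1.3 kcal/mol; here the class's rule comes nearer.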